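In the reactant `C[S@:5](=[O:7])[S:9][CH2:1]c1ccc(C(F)(F)F)cc1` a methyl group sits on S5, the sulfinyl sulfur, which is drawn as a stereocentre and bears O7 through a double bond. S9 links S5 to C1, a benzylic carbon that carries H1 and an aryl ring with a trifluoromethyl group para to C1. The product side holds two molecules, the sulfenic acid `C[S:5][OH:7]` and the thiocarbonyl compound `FC(F)(F)c1ccc([CH:1]=[S:9])cc1`. The step drawn here, read from left to right, is a syn elimination of a thiosulfinate over five centres, giving a thiocarbonyl compound and a sulfenic acid.

One bond is new on the product side: H1-O7, and O7 bears the former H1 as the hydrogen of a hydroxyl group on S5. Two bonds are gone. H1-C1 breaks, and C1 ends with one hydrogen where the reactant has two. S9-S5 breaks as well, and the two sulfur atoms of the reactant end in separate molecules, S5 in the sulfenic acid and S9 in the thiocarbonyl compound. C1-S9 rises to a double bond, with S9 as a terminal atom on C1. S5-O7 drops to a single bond. The stereocentre drawn at S5 in the reactant is absent from the drawn product. At the transition state the reacting atoms form a ring of five atoms: C1, H1, O7, S5 and S9, in that order.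

Both reaction energies are differences between the separate, relaxed molecules of the two sides, product side less reactant side; the level is B3LYP-D3(BJ)/def2-SVP in the gas phase, for geometries and harmonic frequencies too; the class is one in which one molecule becomes two; free energies are for ideal gases at 298.15 K, each species at 1 atm. This step has an electronic reaction energy of 14.0 kcal/mol; in free energy it stands at -0.5 kcal/mol: a correction of -14.5 kcal/mol. By itself the entropy term is -12.7 kcal/mol: each of the two products has translation and rotation of its own, where the one reactant had a single share; zero-point energy and thermal enthalpy make up the other -1.8 kcal/mol of the correction. Across all classes, over 8,144 computed steps in which one molecule becomes two (none larger than 24 non-hydrogen atoms), the corrections centre on a median of -15.1 kcal/mol, with four in five between -17.1 kcal/mol and -13.3 kcal/mol; where no class is known, take 15.1 kcal/mol off the electronic reaction energy and keep a margin of 2.0 kcal/mol. That margin comes from the steps counted, most of which lose a small molecule, and does not hold for every class: many steps that split a molecule take off about 18 kcal/mol. Narrowed to this class (83 counted steps) the median correction is -14.2 kcal/mol and four in five fall between -15.4 kcal/mol and -13.5 kcal/mol; this step lies inside that range. The class's rule gives a further step's reaction energy in free energy as its electronic reaction energy less 14.2 kcal/mol, give or take 1.2 kcal/mol, as far as that range reaches from the median; the two margins come from how far the corrections scatter; the error of the level itself is in neither. On this step the coarser rule gives -1.1 kcal/mol against -0.5 kcal/mol computed: 0.6 kcal/mol apart, inside the coarser rule's margin of 2.0 kcal/mol. The class's rule yields 14.0 kcal/mol less 14.2 kcal/mol, that is -0.2 kcal/mol, and leaves 0.3 kcal/mol to the computed -0.5 kcal/mol: inside the class's margin of 1.2 kcal/mol; of the two the class's rule lands nearer. A basis as small as def2-SVP describes oxidised sulfur poorly. B3LYP-D3(BJ)/def2-SVP puts this step's electronic reaction energy too low: on the same geometries ωB97M-V/def2-TZVP gives +19.9 kcal/mol. In free energy that makes +5.4 kcal/mol, which is uphill, not downhill.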